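Bonds to make and break in `C[C:2](C)=[N+:3](c1ccco1)[BH3-:6]>>C[CH:2](C)[N:3](c1ccco1)[BH2:6]`: H6-C2 forms, B6-H6 breaks. The step drawn here, read from left to right, is a hydride shift from boron to carbon in the Lewis adduct of a borane and an imine. The step starts from the Lewis adduct of the borane and the imine, and the B-N bond stays; the saddle point and the path are computed here for that adduct alone, in the gas phase. In the reactant, C2 carries two methyl groups and is double-bonded to N3. N3 has a formal plus charge and three neighbours: C2, B6 and a furan ring. That ring has five members, four carbons and one oxygen, and N3 is attached at the ring carbon next to the oxygen. B6 has a formal minus charge and carries three hydrogens, H6 among them, besides its bond to N3. In the product, the former H6 is bonded to C2, and C2 has four single bonds: to the two methyl groups, to the former H6 and to N3. C2-N3 drops to a single bond. N3 is neutral, with single bonds to C2, B6 and the furan carbon. B6 is neutral too, with two hydrogens and N3 as its three neighbours. One level serves throughout, B3LYP-D3(BJ)/def2-SVP, and the energies are electronic; nothing was optimised in a solvent model: the gas-phase geometries are kept, and the energy in such a model is computed on them as they are; the zero of every barrier is the reactant at its lowest located minimum. The barrier of this step is 23.2 kcal/mol in the gas phase, 24.4 kcal/mol in a conductor-like polarizable continuum model of toluene; the shift with the change of medium is +1.2 kcal/mol. Looking at all 108 counted steps of this class, this change of medium moves the barrier by +1.4 kcal/mol in the median; +1.0 kcal/mol to +1.8 kcal/mol covers eight of ten steps; this step belongs to those counted and lies within that span. For a further step that belongs to this class, add 1.4 kcal/mol to the value in the gas phase, and the result estimates that step's barrier in the conductor-like model of toluene; that estimate has a margin of 0.4 kcal/mol, the span's greatest distance from the median; the margin is as wide as the shift scatters in the class and says nothing of a model's accuracy. Worked through for this step, 23.2 kcal/mol plus 1.4 kcal/mol equals 24.6 kcal/mol, beside 24.4 kcal/mol computed in the conductor-like model of toluene, and that leaves 0.2 kcal/mol, inside the margin; had nothing been added, 1.2 kcal/mol would lie between the two.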